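Start with what sits on the reacting atoms in the step as drawn: `Clc1cccc([C:4](=[O:5])[CH2:3][B:7]2OCCCO2)c1>>Clc1cccc([C:4]([O:5][B:7]2OCCCO2)=[CH2:3])c1`. As drawn, from left to right, this step is a 1,3-shift of boron from carbon to oxygen in an alpha-boryl ketone.

Take the left side, `Clc1cccc([C:4](=[O:5])[CH2:3][B:7]2OCCCO2)c1`. What does C4 carry? It has O5 by a double bond, C3 by a single bond, and a benzene ring whose chlorine stands meta to the ring carbon that holds C4. And O5? Its one partner on this side is C4. What stands on C3? You find two hydrogens, C4 and B7, which makes C3 a methylene carbon between the carbonyl group and boron. B7 has three partners: C3 and two oxygens of its own ring. That ring counts six atoms: one boron, two oxygens and three methylene carbons.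

Now the right side, `Clc1cccc([C:4]([O:5][B:7]2OCCCO2)=[CH2:3])c1`, a boron enolate. Where do you find boron here? It stands on O5, and O5 now links C4 to B7. B7 again has three partners, with O5 in the place that C3 held on the left. C3 is now a methylene end, carrying its two hydrogens and joined to C4 alone. C4 is an alkene carbon that bears the chlorinated ring and O5.

Which bonds are new, and which are gone? One bond forms, B7-O5, and one breaks, B7-C3: boron passes from C3 to O5. What of the two bonds that link C3, C4 and O5? C3-C4 rises to a double bond, and C4-O5 drops to a single bond.

All energies are electronic energies in the gas phase; a reaction energy is the difference between the reactant and the product, each at its lowest located minimum; both levels are run on one set of geometries, from B3LYP-D3(BJ)/def2-SVP. For this step the calculation gives a reaction energy of -12.6 kcal/mol at M06-2X/def2-TZVP and of -8.8 kcal/mol at ωB97M-V/def2-TZVP: a shift of +3.8 kcal/mol. For this class (88 counted steps), shifts run from +2.5 kcal/mol to +3.7 kcal/mol in eight cases of ten, with a median of +3.2 kcal/mol; this step, one of those counted, lies over that span. For a further step of this class, its reaction energy at M06-2X/def2-TZVP plus 3.2 kcal/mol stands for the one at ωB97M-V/def2-TZVP; 0.7 kcal/mol is the margin, that span's farthest reach from its median; what the margin covers is the shift's spread among the counted steps, not the error of either level. For this step the rule yields -12.6 kcal/mol plus 3.2 kcal/mol, that is -9.4 kcal/mol; at ωB97M-V/def2-TZVP the calculation gives -8.8 kcal/mol, 0.6 kcal/mol away, inside the margin; the rule aside, 3.8 kcal/mol separates the value at M06-2X/def2-TZVP from the value at ωB97M-V/def2-TZVP; a step beyond the span's end nearer the median can still lie inside the margin, which is the span's longer side.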